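`C[N:5](C)C.CC[CH:9](CC)[Cl:8]`

Look at what is drawn before you think about energies. N5 carries three methyl groups, and C9 carries one hydrogen, two ethyl groups and the chlorine Cl8. Here is the step: `C[N:5](C)C.CC[CH:9](CC)[Cl:8]>>CC[CH:9](CC)[N+:5](C)(C)C.[Cl-:8]`. The step drawn here, read from left to right, is a Menshutkin reaction (an amine with an alkyl halide). You can read the changes straight off the drawing: the N5-C9 bond forms, the C9-Cl8 bond breaks, N5 ends up with a formal positive charge, and Cl8 ends up as a chloride anion. Two neutral partners go in, and two charged species come out.

What might you say from these structures alone? A forecaster tried exactly that. The forecaster reasoned that the methyl groups on N5 and the ethyl groups on C9 would both raise the barrier. It argued that creating charge from neutral partners would be costly. It thought that the medium would pay back only part of that cost. The forecaster reasoned that the amine must come close before the chloride can be pushed out. It thought that the strong carbon-chlorine bond would stretch only once the new nitrogen-carbon bond had progressed. The forecaster concluded that the transition state would be late and that N5-C9 would change before C9-Cl8. The forecaster pictured one continuous passage through one transition state, in one stage.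

Now you can walk the path. Unless something else is named, an energy here is an electronic energy at B3LYP-D3(BJ)/ma-def2-SVP (with p functions on hydrogen) in a conductor-like polarizable continuum model of acetonitrile, and a barrier is counted from the complex of the two partners; the geometries were optimised in that medium too. By bond order is meant the Wiberg bond order in the IAO basis, by charge the IAO charge. Keep your eye on N5, C9 and Cl8: at 3% of the stretch of the path in which the bonds change the electronic energy at B3LYP-D3(BJ)/ma-def2-SVP (with p functions on hydrogen) in a conductor-like polarizable continuum model of acetonitrile is 4.1 kcal/mol above the complex of the two partners, with N5-C9 at 2.95 Å (bond order 0.02), C9-Cl8 at 2.04 Å (0.79).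

Where does the transition state lie? The transition state lies at 43% of the stretch of the path in which the bonds change. Compare the two bonds at that point: C9-Cl8 is further along than N5-C9 at the transition state. The blind forecast that the transition state would be late does not hold: the two forming and breaking bonds have made 46% of their change in bond order at the transition state, on average: by that measure (under 40% early, over 60% late) it is central; where it lies on the way, in per cent of the stretch, is another measure.

How high is the pass? One figure from the calculation is a 21.6 kcal/mol barrier in electronic energy above the complex of the two partners at ωB97M-V/def2-TZVP//B3LYP-D3(BJ)/ma-def2-SVP (with p functions on hydrogen) in a conductor-like polarizable continuum model of acetonitrile. The path's own figure is a 13.3 kcal/mol barrier in electronic energy above the complex of the two partners at B3LYP-D3(BJ)/ma-def2-SVP (with p functions on hydrogen) in a conductor-like polarizable continuum model of acetonitrile. The blind forecast of 30.0 kcal/mol for the barrier in electronic energy above the complex of the two partners at B3LYP-D3(BJ)/ma-def2-SVP (with p functions on hydrogen) in a conductor-like polarizable continuum model of acetonitrile was 16.7 kcal/mol too high.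

Do the two bonds change together, or one after the other? C9-Cl8 is half changed at 33% of the stretch of the path in which the bonds change, and N5-C9 is half changed at 62% of that stretch. The blind forecast that N5-C9 would change before C9-Cl8 along the path does not hold: along the path N5-C9 lags behind C9-Cl8. As for the shape of the path, the forecast that the path would run in one stage holds: along the path the bonds change in one stage.

Now return to the distance from N5 to C9 and the distance from C9 to Cl8: at 75% of the stretch of the path in which the bonds change the electronic energy at B3LYP-D3(BJ)/ma-def2-SVP (with p functions on hydrogen) in a conductor-like polarizable continuum model of acetonitrile is 5.5 kcal/mol above the complex of the two partners, with N5-C9 at 2.04 Å (bond order 0.60), C9-Cl8 at 2.94 Å (0.06). At 75% of that stretch the path is not yet at its end: the energy there lies 24.7 kcal/mol above the minimum at the product end of the path. For the whole step, the calculation gives a reaction energy of -19.2 kcal/mol in electronic energy between the minima at the two ends of the path at B3LYP-D3(BJ)/ma-def2-SVP (with p functions on hydrogen) in a conductor-like polarizable continuum model of acetonitrile.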